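`CCC(=O)/[CH:9]=[CH:1]/[O:6][CH2:3][C:5]#[CH:8]>>CCC(=O)[C@@H:9]([CH:8]=[C:5]=[CH2:3])[CH:1]=[O:6]`

`CCOC(=O)/[CH:9]=[CH:1]/[O:6][CH2:3][C:5]#[CH:8]>>CCOC(=O)[C@H:9]([CH:8]=[C:5]=[CH2:3])[CH:1]=[O:6]`

One class holds both reactions shown: taken from left to right as drawn, either one is a propargyl Claisen-type [3,3]-sigmatropic rearrangement to an allene.

The same six atoms carry the change in both the propanoyl member and the ethoxycarbonyl member: C9, C1, O6, C3, C5 and C8. On the left-hand side of each reaction, O6 joins C1 of the C9-C1 double bond to the methylene carbon C3, and C3 carries C5, which is triple-bonded to the terminal carbon C8. On the right-hand side of each reaction, C9 bears an aldehyde group, made up of C1 and O6, and an allene unit, made up of C8, C5 and C3, with C3 as its methylene end. The right-hand side has the new bond C9-C8 and has lost the bond O6-C3. In addition, C1-O6 rises to a double bond, C3-C5 rises to a double bond, C9-C1 drops to a single bond, and the triple bond C5-C8 becomes a double bond. The one group that is changed is a propanoyl group in the propanoyl member and an ethoxycarbonyl group in the ethoxycarbonyl member. On both sides of each reaction this group is bonded through its carbonyl carbon directly to C9, an atom whose bonds change.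

At neither level is a structure relaxed again: reactants and products stand as optimised at B3LYP-D3(BJ)/def2-SVP; both reaction energies are defined alike: the difference between the reactant and the product, each at its lowest located minimum, with the left-hand side subtracted; a difference of 1.0 kcal/mol or less is too close to call; above that, the lower reaction energy is the more negative or less positive one; the reaction energies compared are electronic ones, for the gas phase.

For the reaction energy at B3LYP-D3(BJ)/def2-SVP the calculation returns -17.4 kcal/mol for the propanoyl member and -15.9 kcal/mol for the ethoxycarbonyl member: the propanoyl member is lower in reaction energy by 1.5 kcal/mol.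

At ωB97M-V/def2-TZVP the reaction energy of the propanoyl member is -16.7 kcal/mol and that of the ethoxycarbonyl member -15.7 kcal/mol; with a difference of 1.0 kcal/mol no lower member is named.

The ethoxycarbonyl member's reaction energy less the propanoyl member's equals the energy of an exchange on paper, in which the ethoxycarbonyl member's reaction runs forwards and the propanoyl member's backwards.

On going from B3LYP-D3(BJ)/def2-SVP to ωB97M-V/def2-TZVP the reaction energy of the propanoyl member shifts by +0.7 kcal/mol, the one of the ethoxycarbonyl member by +0.2 kcal/mol; the difference reads +1.5 kcal/mol at B3LYP-D3(BJ)/def2-SVP and +1.0 kcal/mol at ωB97M-V/def2-TZVP and so changes by 0.5 kcal/mol.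

For 79 pairs from 54 reactions of the class, signs aside, the median is 0.8 kcal/mol for a reaction energy's shift and 0.7 kcal/mol for a difference's change, and 1.4 kcal/mol bounds the change in eight pairs out of ten; of 69 pairs with a lower member at B3LYP-D3(BJ)/def2-SVP, that member is still the lower at ωB97M-V/def2-TZVP in 65, the other one in none, and the call is too close in 4; this pair is part of that count.

For one more pair from the class, no correction is applied: the difference at B3LYP-D3(BJ)/def2-SVP is taken over at ωB97M-V/def2-TZVP, and eight times out of ten that misses by 1.4 kcal/mol or less; of the 69 ranked pairs the ranking survives in 65; one reaction energy alone shifts by 0.8 kcal/mol in the median, more than the 0.7 kcal/mol of a difference but short of double; the counts compare one setting with the other and give no verdict on either level.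

For this pair the rule is off by 0.5 kcal/mol, a miss within the 1.4 kcal/mol that covers eight pairs in ten; the ranking that can be given at B3LYP-D3(BJ)/def2-SVP, with the propanoyl member lower, is too close to call at ωB97M-V/def2-TZVP.

How often such an estimate holds was counted on some computed cases of the class; for further cases it may hold less often.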